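Notes to self, structures before anything else. On the left stands `c1ccc([CH:9]=[N+:6]=[N-:8])cc1`. C9 carries a phenyl ring and one hydrogen, and it is bonded to N6, the middle nitrogen of the diazo unit. N8 is the terminal nitrogen, bonded to N6 alone. As drawn, N6 has the formal plus charge and N8 the formal minus charge. The other reactant is `FC(F)C[C:3]#[CH:4]`. C4 is the terminal alkyne carbon and holds one hydrogen. C3 is the internal alkyne carbon and holds the side chain, a methylene leading on to a carbon with two fluorines and a hydrogen.

The right-hand side is `FC(F)C[C:3]1=[CH:4][N:8]=[N:6][C@H:9]1c1ccccc1`. The product is a five-membered ring of three carbons and two nitrogens. Reading round it, C9 is bonded to C3 and N6, and C4 is bonded to C3 and N8. C3 and C9 are neighbours in the ring, so the phenyl ring and the side chain end up on adjacent ring carbons. Two bonds form, C9-C3 and N8-C4. C9-N6 is drawn double on the left and single on the right, and C3-C4 is drawn triple on the left and double on the right.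

The step drawn here, read from left to right, is a 1,3-dipolar cycloaddition of a diazo compound to an alkyne.

Conventions, for later me: the level is B3LYP-D3(BJ)/def2-SVP in the gas phase, the energies are given in electronic energy and a barrier is counted from the complex of the two partners, unless something else is named. Likewise, by bond order is meant the Wiberg bond order in the IAO basis, by charge the IAO charge.

The atoms to watch along the path are C9 with C3 and N8 with C4: at 26% of the stretch of the path in which the bonds change, the electronic energy at B3LYP-D3(BJ)/def2-SVP in the gas phase is 17.8 kcal/mol above the complex of the two partners, with C9-C3 at 2.36 Å (bond order 0.20), N8-C4 at 2.32 Å (0.21).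

Where does the transition state lie? 33% of the stretch of the path in which the bonds change lies before the transition state. How does that position read by the bond orders? Early or late is judged here by the bond orders: on average the two forming bonds have come 27% of their way at the transition state (early under 40%, late over 60%), which makes it early; the place on the way, in per cent of the stretch, is a second measure. Along the path the bonds change in one stage.

How high is the barrier? The calculation gives a barrier that comes to 18.6 kcal/mol in electronic energy above the complex of the two partners at B3LYP-D3(BJ)/def2-SVP in the gas phase. Right beside it stands a barrier that comes to 21.6 kcal/mol in electronic energy above the complex of the two partners at ωB97M-V/def2-TZVP//B3LYP-D3(BJ)/def2-SVP in the gas phase.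

Back to C9-C3 and N8-C4 on the far side of the transition state: at 77% of the stretch of the path in which the bonds change, the electronic energy at B3LYP-D3(BJ)/def2-SVP in the gas phase is 12.6 kcal/mol below the complex of the two partners, with C9-C3 at 1.75 Å (bond order 0.84), N8-C4 at 1.81 Å (0.81).

At 77% of that stretch the path is not yet at its end: the energy there lies 30.6 kcal/mol above the minimum at the product end of the path. The step comes out with a reaction energy of -43.2 kcal/mol in electronic energy between the minima at the two ends of the path at B3LYP-D3(BJ)/def2-SVP in the gas phase.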